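`CC(=O)c1ccc(C[S:6]C)cc1.N#C[CH2:8][Br:2]`

Start with what sits on the two reacting atoms. S6 is a sulfur with a methyl group on one side and a benzylic methylene on the other, and that methylene leads to a benzene ring with an acetyl group in the para position. C8 is a methylene carbon with a cyano group on one side and Br2 on the other. The reaction as drawn is `CC(=O)c1ccc(C[S:6]C)cc1.N#C[CH2:8][Br:2]>>CC(=O)c1ccc(C[S@+:6](C)[CH2:8]C#N)cc1.[Br-:2]`. As drawn, from left to right, this step is a bimolecular alkylation of a sulfide by an alkyl halide to a sulfonium salt. One bond forms and one breaks: S6-C8 forms, C8-Br2 breaks. The sulfur ends up with three carbons and a positive charge, and bromide appears as an anion.

From these structures one would expect the lone pair of S6 to attack C8 and push out bromide in one movement. The forecaster reasoned that the cyano group should make C8 easier to attack, and that bromide should leave readily. Sulfur was thought to be a soft, polarizable attacker well suited to this carbon. The benzyl and methyl groups should be small enough to leave the sulfur free to attack. The acetyl group was thought to reduce the donor strength of the sulfur slightly. With a good leaving group and a neutral attacker, the transition state should sit near the middle of the path. The forecaster concluded that neither bond change should come clearly ahead of the other. The forecaster expected a single stage and guessed a figure for the barrier above the complex of the two partners.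

Following the path from the reactant end needs a convention. The level is B3LYP-D3(BJ)/ma-def2-SVP (with p functions on hydrogen) in a conductor-like polarizable continuum model of acetonitrile and the energies are given in electronic energy, unless something else is named; a barrier is counted from the complex of the two partners; the geometries were optimised in that medium too. By bond order is meant the Wiberg bond order in the IAO basis.

The atoms to watch are S6, C8 and Br2. At 3% of the stretch of the path in which the bonds change the electronic energy at B3LYP-D3(BJ)/ma-def2-SVP (with p functions on hydrogen) in a conductor-like polarizable continuum model of acetonitrile is 3.5 kcal/mol above the complex of the two partners, with S6-C8 at 2.91 Å (bond order 0.06), C8-Br2 at 2.07 Å (0.88).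

Where does the transition state lie? The transition state comes at 49% of the stretch of the path in which the bonds change. The blind forecast that the transition state would be central holds: judged by how far the bond changes have come at the transition state, 49% on average (under 40% early, over 60% late), the transition state is central; the per cent of the stretch says where it lies on the way, which is another measure.

How high is that point? The climb comes out as a barrier of 22.2 kcal/mol in electronic energy above the complex of the two partners at ωB97M-V/def2-TZVP//B3LYP-D3(BJ)/ma-def2-SVP (with p functions on hydrogen) in a conductor-like polarizable continuum model of acetonitrile. Beside it stands a barrier of 14.0 kcal/mol in electronic energy above the complex of the two partners at B3LYP-D3(BJ)/ma-def2-SVP (with p functions on hydrogen) in a conductor-like polarizable continuum model of acetonitrile. The blind forecast of 13.0 kcal/mol for the barrier in electronic energy above the complex of the two partners at B3LYP-D3(BJ)/ma-def2-SVP (with p functions on hydrogen) in a conductor-like polarizable continuum model of acetonitrile was 1.0 kcal/mol too low, which counts as a hit.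

How many stages does the path have? The blind forecast that the path would run in one stage holds: the path has a single stage. The forecast that the two bonds would change together along the path is left without a verdict here.

On the other side of the transition state the same three atoms stay in view. At 97% of the stretch of the path in which the bonds change the electronic energy at B3LYP-D3(BJ)/ma-def2-SVP (with p functions on hydrogen) in a conductor-like polarizable continuum model of acetonitrile is 1.1 kcal/mol above the complex of the two partners, with S6-C8 at 1.96 Å (bond order 0.86), C8-Br2 at 2.97 Å (0.06). At 97% of that stretch the path is not yet at its end: the energy there lies 7.8 kcal/mol above the minimum at the product end of the path. The calculation gives a reaction energy in electronic energy between the minima at the two ends of the path at B3LYP-D3(BJ)/ma-def2-SVP (with p functions on hydrogen) in a conductor-like polarizable continuum model of acetonitrile that comes to -6.7 kcal/mol.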